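A plain phenyl ring on one carbon and a para-bromophenyl ring on another: those are the groups next to the reacting atoms in `c1ccc([C:7]#[N+:1][CH2-:8])cc1.Brc1ccc([C:4]#[CH:3])cc1>>Brc1ccc([C:4]2=[CH:3][C:7](c3ccccc3)=[N:1][CH2:8]2)cc1`. As drawn, from left to right, this step is a 1,3-dipolar cycloaddition of a nitrile ylide to an alkyne.

The nitrile ylide is a chain of three heavy atoms: C7, N1 and C8. C7 carries the phenyl ring and has no hydrogen, and it is drawn with a triple bond to N1. N1 stands in the middle of the chain, bears the formal plus charge and has no group of its own. C8 is a methylene end: it bears the formal minus charge and two hydrogens. The alkyne has its triple bond between C3 and C4. C3 is the terminal carbon and carries one hydrogen. C4 carries the benzene ring, with the bromine para to the alkyne on that ring.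

Two bonds form and none breaks. C7-C3 forms, joining the phenyl-bearing carbon of the ylide to the hydrogen-bearing carbon of the alkyne. C8-C4 forms, joining the methylene end to the carbon that bears the bromophenyl ring. C3-C4 drops to a double bond.

What is new in the product is a five-membered ring with one nitrogen in it, running C3, C4, C8, N1, C7. It has a double bond from C7 to N1, and the formal charges are gone. C7 keeps its phenyl ring, C4 its bromophenyl ring, C3 its hydrogen, and C8 is now a ring methylene.

Both barriers are electronic energies in the gas phase, counted from the separated molecules, on geometries from B3LYP-D3(BJ)/def2-SVP. The barrier of this step: 4.1 kcal/mol at B3LYP-D3(BJ)/def2-SVP; 5.8 kcal/mol at B3LYP-D3(BJ)/def2-TZVP; the move, +1.7 kcal/mol. The class's own record, 31 steps computed alike: a median move of +1.6 kcal/mol, eight of ten from +1.5 kcal/mol to +2.2 kcal/mol: this step lies inside that span. Add the class's median to a barrier at B3LYP-D3(BJ)/def2-SVP: in eight of ten or more of these steps the sum lay within 0.6 kcal/mol of the barrier at B3LYP-D3(BJ)/def2-TZVP; on a next step of the class allow for as much. On this step itself 4.1 kcal/mol with the median added gives 5.7 kcal/mol, 0.1 kcal/mol from the 5.8 kcal/mol at B3LYP-D3(BJ)/def2-TZVP: within that allowance; without the median added the miss is 1.7 kcal/mol; this step is itself among the 31 steps counted.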